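The forecaster saw the drawn structures and the bonds that change, and it saw no number of the calculation. The step as drawn is `[N-:2]=[N+:8]=[O:5].CC(C)O[CH:1]=[CH2:7]>>CC(C)O[C@@H:1]1[N:2]=[N:8][O:5][CH2:7]1`. As drawn, from left to right, this step is a 1,3-dipolar cycloaddition of nitrous oxide to an alkene. Partner A is `[N-:2]=[N+:8]=[O:5]`, which bears N2, O5 and N8, and partner B is `[CH2:7]=[CH:1]OC(C)C`, which bears C1 and C7. Two bonds form, O5-C7 and N2-C1, and a ring of five atoms closes through C1, N2, N8, O5 and C7. C1 carries the isopropoxy group. O5-N8 and C7-C1 drop to single bonds.

The forecaster reasoned that nitrous oxide would resist reaction, since bending it and giving up its nitrogen-oxygen pi bonding should cost a great deal. It argued that the isopropoxy group on C1 would polarize the alkene, with C7 as the nucleophilic carbon and C1 partly positive. The forecaster took O5 for the electrophilic end of the dipole and N2 for the nucleophilic end, which would make the drawn pairing a matched one, but this is probably mistaken: in nitrous oxide the terminal nitrogen is normally the electrophilic end and the oxygen the nucleophilic one. The forecaster concluded that this supposed match would lower the barrier, while the inertness of the dipole would oppose it. In the forecaster's view, the same polarization should make O5-C7 the more developed bond at the transition state. The forecaster reasoned that N2-C1 would lag because N2 had to approach a carbon stabilised by its adjacent oxygen and encumbered by the isopropoxy group. The forecaster judged that a strongly distorted dipole and an exothermic ring closure would make the transition state central.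

The calculation locates a saddle point with a single imaginary frequency of 478i cm-1, and the path runs in one stage. The optimised structure has an O5-C7 distance of 2.01 Å at the transition state. The forecast of 2.02 Å for O5-C7 proved 0.01 Å too long, which counts as a hit. The other forming bond spans an N2-C1 distance of 2.05 Å. The forecast of 2.45 Å for N2-C1 proved 0.40 Å too long. The finished ring has an O5-C7 distance of 1.43 Å at the product end of the path and an N2-C1 distance of 1.49 Å. Motion along the reaction coordinate involves both contacts: O5-C7 makes up 55% of the stretching of the two forming bonds in the imaginary mode, and N2-C1 makes up 45% of the stretching of the two forming bonds in the imaginary mode.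

How far have the bonds come at this point? Bond orders are Wiberg bond orders in the IAO basis and charges are IAO charges, at B3LYP-D3(BJ)/def2-SVP. The bond order of O5-C7 at the transition state, 0.38, and that of N2-C1, 0.40, are about the same. The saddle point also shows a bond order of 1.37 for O5-N8 at the transition state, a bond order of 1.42 for C7-C1 and a bond order of 2.07 for N2-N8. Along the path, O5-C7 has made 41% of its change in bond order, and N2-C1 has made 43% of its change in bond order. On average the two forming bonds stand at 42% of their change in bond order, with a synchronicity of 0.97 at the transition state. The blind forecast that the transition state would be central holds: the saddle point is central.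

Charge passes between the two molecules on the way to this geometry: partner B has given up 0.21 e of charge at the transition state, and partner A has taken up 0.21 e of charge at the transition state. Among the frontier orbitals of the partners, the gap from the HOMO of partner A to the LUMO of partner B at B3LYP-D3(BJ)/def2-SVP, 10.2 eV, is larger than the gap from the HOMO of partner B to the LUMO of partner A at B3LYP-D3(BJ)/def2-SVP, 5.6 eV. The two orbitals of the narrow gap are the HOMO of partner B at -6.1 eV at B3LYP-D3(BJ)/def2-SVP and the LUMO of partner A at -0.5 eV at B3LYP-D3(BJ)/def2-SVP.

The remaining question is the energy of the step. For the energies, unless the sentence names something else, read every energy as electronic energy at ωB97M-V/def2-TZVP on geometries from B3LYP-D3(BJ)/def2-SVP in the gas phase and every barrier as measured from the separated molecules. Bending the two molecules into their saddle-point shapes has a price, and the electronic distortion energy of partner A at B3LYP-D3(BJ)/def2-SVP in the gas phase, 37.9 kcal/mol, is larger than that of partner B, 10.5 kcal/mol. Against this stands an electronic interaction energy of -21.9 kcal/mol between the two distorted partners at the transition state at B3LYP-D3(BJ)/def2-SVP in the gas phase. For the whole step the calculation gives a -9.8 kcal/mol reaction energy at ωB97M-V/def2-TZVP//B3LYP-D3(BJ)/def2-SVP in the gas phase, in electronic energy, between the separate, relaxed molecules of the two sides. The climb to the saddle point comes out as a 26.6 kcal/mol barrier at B3LYP-D3(BJ)/def2-SVP in the gas phase, in electronic energy, above the separated molecules. Its counterpart is a 31.7 kcal/mol barrier at ωB97M-V/def2-TZVP//B3LYP-D3(BJ)/def2-SVP in the gas phase, in electronic energy, above the separated molecules. The blind forecast of 23.0 kcal/mol for the barrier in electronic energy above the separated molecules at ωB97M-V/def2-TZVP//B3LYP-D3(BJ)/def2-SVP in the gas phase proved 8.7 kcal/mol too low.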